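`C[CH:2]=[N+:3]=[N-:4].C/[CH:6]=[CH:1]/C=O`

Which bonds have to be made and broken between C2, N3, N4, C1 and C6? Read them off the drawing: `C[CH:2]=[N+:3]=[N-:4].C/[CH:6]=[CH:1]/C=O>>C[C@H:2]1[N:3]=[N:4][C@@H:6](C)[C@@H:1]1C=O`. As drawn, from left to right, this step is a 1,3-dipolar cycloaddition of a diazo compound to an alkene.

On the left you have diazoethane, with a methyl group and a hydrogen on C2, a formal positive charge on N3 and a formal negative charge on N4. Its partner is an aldehyde with a trans double bond between C1 and C6: C6 bears a methyl group and a hydrogen, and C1 bears an aldehyde group and a hydrogen. What do you get on the right? One molecule, a five-membered ring of C2, N3, N4, C6 and C1, with a double bond between N3 and N4 and no formal charges. Which bonds are new? C2-C1 forms and N4-C6 forms. And what gives way? C2-N3 drops to a single bond, and C1-C6 drops to a single bond. In the product, C2, C6 and C1 are each stereocentres, with their configurations drawn.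

Each reaction energy is taken between the separate, relaxed molecules of the two sides; the energies are electronic, in the gas phase; the geometries come from B3LYP-D3(BJ)/def2-SVP and stay the same at both levels. At M06-2X/def2-TZVP this step's reaction energy is -34.4 kcal/mol; at ωB97M-V/def2-TZVP it is -38.4 kcal/mol: the reaction energy shifts by -4.0 kcal/mol. Over 719 counted steps of this class, shifts run from -4.9 kcal/mol to -3.6 kcal/mol in eight cases of ten, with a median of -4.3 kcal/mol; this step, one of those counted, lies inside that span. For a further step in this class, its reaction energy at M06-2X/def2-TZVP less 4.3 kcal/mol stands for the one at ωB97M-V/def2-TZVP, give or take 0.7 kcal/mol, that span's farthest reach from its median; what the margin covers is the shift's spread among the counted steps, not the error of either level. On this step: -34.4 kcal/mol less 4.3 kcal/mol gives -38.7 kcal/mol; the calculation at ωB97M-V/def2-TZVP has -38.4 kcal/mol; 0.3 kcal/mol apart, inside the margin.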